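The bonds to be made and broken start from the drawing: `C[N-:1][N+:7]#[C:5]c1ccc(F)cc1.Cl[C:2]#[CH:9]>>C[n:1]1[n:7][c:5](-c2ccc(F)cc2)[c:2](Cl)[cH:9]1`. The step drawn here, read from left to right, is a 1,3-dipolar cycloaddition of a nitrile imine to an alkyne. The two new bonds are C5-C2 and N1-C9. Nothing is broken outright: the triple bond C5-N7 drops to a double bond, and the triple bond C2-C9 drops to a double bond. The nitrile imine `C[N-:1][N+:7]#[C:5]c1ccc(F)cc1` is a chain of three heavy atoms, N1, N7 and C5. N1 carries the methyl group and the formal negative charge, N7 carries the formal positive charge, and C5 carries a para-fluorophenyl group. The alkyne `[CH:9]#[C:2]Cl` has just two carbons: C2 carries the chlorine and C9 carries the hydrogen. The drawing joins the aryl-bearing carbon to the chlorine-bearing carbon, and the methyl-bearing nitrogen to the hydrogen-bearing carbon. The product `Cn1cc(Cl)c(-c2ccc(F)cc2)n1` is a pyrazole, a five-membered ring with two adjacent nitrogens, and it carries no formal charge. Barriers are told in electronic energy, at B3LYP-D3(BJ)/def2-SVP; barriers are heights above the separated molecules; the geometries are those optimised in the gas phase, and a solvent model enters by single-point energies on them. This step's barrier stands at 3.5 kcal/mol in the gas phase and at 4.2 kcal/mol in a conductor-like polarizable continuum model of toluene; that makes a shift of +0.7 kcal/mol. Taking the 341 counted steps of the class together, the median shift of the barrier is +1.2 kcal/mol; eight of ten lie between +0.8 kcal/mol and +1.7 kcal/mol; this step, itself counted, lies below that span. For a further step that belongs to this class, add 1.2 kcal/mol to the value in the gas phase, and the result estimates that step's barrier in the conductor-like model of toluene, the margin being 0.5 kcal/mol (so far does the span reach from its median); the margin is as wide as the shift scatters in the class and says nothing of a model's accuracy. On the present step 3.5 kcal/mol plus 1.2 kcal/mol comes out at 4.7 kcal/mol; the barrier computed in the conductor-like model of toluene is 4.2 kcal/mol, so that 0.5 kcal/mol lies between the two, inside the margin; without the 1.2 kcal/mol of the rule the gap is 0.7 kcal/mol; the margin goes by the span's longer side, so a step past the end that lies nearer the median may still be inside it.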